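`FC(F)(F)Oc1ccc([C:9]#[N+:1][S-:2])cc1.N#C[C:8]#[C:7]C#N`

Look at what sits at the reacting atoms, and you find a substituent on every carbon among them: C9 bears a benzene ring, while C8 and C7 each bear a cyano group. S2, at the end of its chain, is bonded to N1 alone. Write the step out: `FC(F)(F)Oc1ccc([C:9]#[N+:1][S-:2])cc1.N#C[C:8]#[C:7]C#N>>N#C[c:8]1[c:9](-c2ccc(OC(F)(F)F)cc2)[n:1][s:2][c:7]1C#N`. The step drawn here, read from left to right, is a 1,3-dipolar cycloaddition of a nitrile sulfide to an alkyne.

What is the sulfur-containing molecule on the left? `FC(F)(F)Oc1ccc([C:9]#[N+:1][S-:2])cc1` is a benzene ring carrying the chain of C9, N1 and S2, with a triple bond between C9 and N1, a formal positive charge on N1 and a formal negative charge on S2. Para to C9, the ring holds a trifluoromethoxy group, attached through its oxygen. And its partner? `N#C[C:8]#[C:7]C#N` has one carbon-carbon triple bond, between C8 and C7, and this bond stands between the two cyano groups.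

What stands on the right? `N#C[c:7]1[s:2][n:1][c:9](-c2ccc(OC(F)(F)F)cc2)[c:8]1C#N` is one molecule with a five-membered ring of three carbons, one nitrogen and one sulfur, and it has no formal charges. Going round that ring, you meet S2, N1, C9, C8 and C7, and then S2 again.

Which bonds are new? Two bonds form: C9-C8 joins the carbon bearing the benzene ring to one alkyne carbon, and S2-C7 joins the sulfur to the other. Which are gone? None of them is gone. C9-N1 and C8-C7, drawn as triple bonds on the left, are drawn as ring bonds on the right.

By reaction energy is meant the difference between the separate, relaxed molecules of the two sides; the two levels differ in how the energy is computed, not in the structures: the geometries are those of B3LYP-D3(BJ)/def2-SVP; all energies are electronic energies in the gas phase. This step's reaction energy is -77.0 kcal/mol at B3LYP-D3(BJ)/def2-SVP and -76.0 kcal/mol at B3LYP-D3(BJ)/def2-TZVP; the shift is +1.0 kcal/mol. Within the class, over 396 counted steps, the median shift is +3.0 kcal/mol, with eight of ten between +1.8 kcal/mol and +4.3 kcal/mol; among those counted, this step lies under that span. For a further step in this class, its reaction energy at B3LYP-D3(BJ)/def2-SVP plus 3.0 kcal/mol stands for the one at B3LYP-D3(BJ)/def2-TZVP; 1.3 kcal/mol is the margin (how far that span reaches from its median); such a margin covers the move from one level to the other and says nothing of the error left at the second. For this step the rule yields -77.0 kcal/mol plus 3.0 kcal/mol, that is -74.0 kcal/mol; the calculation at B3LYP-D3(BJ)/def2-TZVP has -76.0 kcal/mol; the difference, 2.0 kcal/mol, is outside the margin. B3LYP-D3(BJ)/def2-TZVP puts this step's reaction energy too high: on the same geometries ωB97M-V/def2-TZVP gives -88.5 kcal/mol.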